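The one bond I have to make in `CO[C:7](=[O:4])[CH-:9][N+:3]#[C:2]c1ccc([N+](=O)[O-])cc1>>CO[c:7]1[o:4][c:2](-c2ccc([N+](=O)[O-])cc2)[n:3][cH:9]1` is C2-O4, and the drawing marks no bond as broken outright. Other bonds change their drawing as well. C7-O4 is the carbonyl double bond of the ester group on the left and drops to a single bond in the ring on the right. C9-C7 is a single bond on the left and gains double-bond character on the right. C2-N3 is drawn as a triple bond on the left and as a ring bond of the oxazole on the right.

Now the atoms. C2 carries the nitrophenyl ring on both sides. N3 carries the formal positive charge, C9 carries the formal negative charge, and N3 links C9 to C2. C7 carries the methoxy group and the carbonyl oxygen O4. The chain runs O4, C7, C9, N3, C2, so joining its two ends closes a ring. The oxazole on the right is a five-membered ring. Both sides hold the same atoms, so this is one molecule closing on itself.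

The step drawn here, read from left to right, is a ring closure of a C-acyl nitrile ylide to an oxazole.

What I want from the calculation is the path from the left side to the right. For the numbers that come next, the setting, unless another is named: electronic energy, B3LYP-D3(BJ)/def2-SVP, the gas phase, with a barrier measured from the minimum at the reactant end of the path. For the bonds, bond orders are Wiberg bond orders in the IAO basis. Along the path the bonds change in one stage.

Look at C2 and O4, the pair that has to join. In the calculation, the point at 3% of the stretch of the path in which the bonds change has an electronic energy at B3LYP-D3(BJ)/def2-SVP in the gas phase of 4.0 kcal/mol above the minimum at the reactant end of the path, with 2.58 Å for C2-O4 (bond order 0.09).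

Where does the transition state lie? 37% of the stretch of the path in which the bonds change lies before the transition state. What do C2 and O4 look like at that place on the path? The point at 37% of the stretch of the path in which the bonds change has an electronic energy at B3LYP-D3(BJ)/def2-SVP in the gas phase of 5.6 kcal/mol above the minimum at the reactant end of the path, with 2.26 Å for C2-O4 (bond order 0.22). How high is the climb? The calculation finds a barrier that comes to 5.6 kcal/mol above the minimum at the reactant end of the path, in electronic energy at B3LYP-D3(BJ)/def2-SVP in the gas phase. Beside it stands a barrier that comes to 4.7 kcal/mol above the minimum at the reactant end of the path, in electronic energy at ωB97M-V/def2-TZVP//B3LYP-D3(BJ)/def2-SVP in the gas phase.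

How far has the forming bond got at the transition state? At the transition state the forming bond stands at 19% of its change in bond order; under 40% counts as early and over 60% as late, so it is early; the per cent of the stretch measures something else, the place on the way.

Where on the path does C2-O4 reach the midpoint of its change? C2-O4 is half changed at 66% of the stretch of the path in which the bonds change. C2 and O4 are the atoms to watch once more. As computed, the point at 74% of the stretch of the path in which the bonds change has an electronic energy at B3LYP-D3(BJ)/def2-SVP in the gas phase of 1.8 kcal/mol below the minimum at the reactant end of the path, with 1.79 Å for C2-O4 (bond order 0.65).

The point at 74% of that stretch is not the path's end: its energy stands 22.1 kcal/mol above the minimum at the product end of the path. Over the whole step the calculation gives a reaction energy of -23.9 kcal/mol between the minima at the two ends of the path, in electronic energy at B3LYP-D3(BJ)/def2-SVP in the gas phase. B3LYP-D3(BJ)/def2-SVP puts this step's reaction energy too high: on the same geometries ωB97M-V/def2-TZVP gives -31.6 kcal/mol.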